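Exam question: trace this step from its reactant end to its product end, naming the bonds that change, the height of the barrier and the place of the transition state.

At the reactant end stand `C1CC1[N+:3](=[CH2:6])[O-:8]` and `C[C:4](C)=[CH2:1]`, and the product is drawn as `C[C:4]1(C)[CH2:6][N:3](C2CC2)[O:8][CH2:1]1`. The left-hand molecule has N3 at its centre, with a formal positive charge. N3 is double-bonded to the methylene carbon C6, single-bonded to O8, which bears a formal negative charge, and single-bonded to a cyclopropyl ring. The right-hand molecule has C4, which bears two methyl groups, double-bonded to the methylene end C1. The product carries no formal charges. Its ring of five atoms runs from C4 to C6, on to N3 and O8, then to C1 and back to C4. C4 keeps both methyl groups and N3 keeps the cyclopropyl ring.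

Two bonds form. C6-C4 is a new bond between the methylene carbon of one molecule and the dimethyl-substituted carbon of the other. O8-C1 is a new bond between the oxygen and the methylene end. C6-N3 drops to a single bond, and C4-C1 drops to a single bond.

The step drawn here, read from left to right, is a 1,3-dipolar cycloaddition of a nitrone to an alkene.

Two conventions apply from here on. Unless the sentence names something else, read every energy as electronic energy at B3LYP-D3(BJ)/def2-SVP in the gas phase and every barrier as measured from the complex of the two partners. Bond orders are Wiberg bond orders in the IAO basis.

The computed path is followed at the pairs C6 with C4 and O8 with C1. 4% into the stretch of the path in which the bonds change, the electronic energy at B3LYP-D3(BJ)/def2-SVP in the gas phase stands at 8.1 kcal/mol above the complex of the two partners; C6-C4 is 2.68 Å long (bond order 0.06), O8-C1 is 2.53 Å long (0.06).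

How high is the barrier of the step? The calculation finds a 19.2 kcal/mol barrier above the complex of the two partners, in electronic energy at B3LYP-D3(BJ)/def2-SVP in the gas phase, and beside it stands a 22.1 kcal/mol barrier above the complex of the two partners, in electronic energy at ωB97M-V/def2-TZVP//B3LYP-D3(BJ)/def2-SVP in the gas phase.

Where does the transition state lie? 49% of the stretch of the path in which the bonds change lies before the transition state. The two forming bonds have made 42% of their change in bond order at the transition state, on average: by that measure (under 40% early, over 60% late) it is central; where it lies on the way, in per cent of the stretch, is another measure. Along the path the bonds change in one stage.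

The computed path then brings C6 and C4, and O8 and C1, back into view. 51% into the stretch of the path in which the bonds change, the electronic energy at B3LYP-D3(BJ)/def2-SVP in the gas phase stands at 19.2 kcal/mol above the complex of the two partners; C6-C4 is 2.09 Å long (bond order 0.45), O8-C1 is 2.11 Å long (0.39). The point at 51% of that stretch is not the path's end: its energy stands 36.0 kcal/mol above the minimum at the product end of the path. The step has a reaction energy that comes to -16.8 kcal/mol between the minima at the two ends of the path, in electronic energy at B3LYP-D3(BJ)/def2-SVP in the gas phase.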